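The reactant `C=[C-:6][N:8](N=[NH2+])[CH:4]=C` carries three substituents on N8. One is C6, drawn as a carbanionic carbon that is also doubly bonded to a terminal methylene group. One is C4, the inner carbon of a vinyl group. The remaining substituent is a nitrogen that is doubly bonded to a terminal, formally cationic amino nitrogen. C6 and C4 are therefore both attached to the same atom, N8, and are not bonded to each other. In the product `C=[C:6]([CH:4]=C)/[N:8]=N/N` the formal charges are gone. C6 now holds the vinyl group through C4, keeps its methylene group and is bound to N8, which is drawn with a double bond to the neighbouring nitrogen; the chain ends in a neutral amino group. The carbon skeleton has become a conjugated diene with the three-nitrogen chain on an inner carbon.

Read as a change of bonds, the vinyl group moves from N8 to the adjacent C6. The bond C6-C4 forms. The bond C4-N8 breaks. The link between C6 and N8 is present on both sides of the equation.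

Three questions are left open by the drawings. Where do the migrating carbon and its two partners stand at the two ends of the stretch in which the bonds change? Do the two bond changes proceed jointly, or one after the other? How high is the barrier, and where along the stretch does the transition state lie?

Two conventions are needed for the discussion: the bond orders are of Wiberg's kind, in the IAO basis, and what follows is electronic energy at B3LYP-D3(BJ)/def2-SVP in the gas phase wherever nothing else is named, with each barrier counted from the minimum at the reactant end of the path.

The place to look at the outset is the triangle formed by C6, N8 and C4, with attention to the distance between the two carbons and to the state of the bond that holds the vinyl group on nitrogen. In the calculation, 1% into the stretch of the path in which the bonds change, the electronic energy at B3LYP-D3(BJ)/def2-SVP in the gas phase stands at 8.2 kcal/mol above the minimum at the reactant end of the path; C6-C4 is 2.29 Å long (bond order 0.05), C4-N8 is 1.46 Å long (0.94).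

With that point fixed, the matter of sequence can be taken up by following the two bond orders through the stretch. By that criterion, along the path C4-N8 lags behind C6-C4. The individual midpoints locate each change: C6-C4 is half changed at 39% of the stretch of the path in which the bonds change, whereas C4-N8 is half changed at 59% of that stretch.

The position of the saddle point is the next item. On the computed path, the transition state lies at 38% of that stretch. The same set of bond orders gives a classification, namely that judged by how far the bond changes have come, the transition state is early.

The height of the saddle point is what remains of the third question. The path itself yields a barrier of 23.3 kcal/mol in electronic energy above the minimum at the reactant end of the path at B3LYP-D3(BJ)/def2-SVP in the gas phase. A single-point evaluation on the same geometries returns a barrier of 25.6 kcal/mol in electronic energy above the minimum at the reactant end of the path at ωB97M-V/def2-TZVP//B3LYP-D3(BJ)/def2-SVP in the gas phase.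

What is left is the product end, where the vinyl carbon is to be inspected again with respect to both of its partners, along with the energy of the system there. At that end, 100% into the stretch of the path in which the bonds change, the electronic energy at B3LYP-D3(BJ)/def2-SVP in the gas phase stands at 31.9 kcal/mol below the minimum at the reactant end of the path; C6-C4 is 1.51 Å long (bond order 0.99), C4-N8 is 2.23 Å long (0.03).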